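`COC(OC)[C@@:2]1([C:5](C)=O)[CH:9]=[CH:8][CH:4]=[CH:3]1`

The reacting ring is a cyclopentadiene whose saturated corner, C2, carries two groups: an acetyl group, bonded through its carbonyl carbon C5, and a dimethoxymethyl group. Beside C2 in the ring stand C9 and C3, each an alkene carbon with one hydrogen. C9 is double-bonded to C8, C3 is double-bonded to C4, and C8-C4 links the two double bonds. The step as drawn is `COC(OC)[C@@:2]1([C:5](C)=O)[CH:9]=[CH:8][CH:4]=[CH:3]1>>COC(OC)[C:2]1=[CH:3][CH:4]=[CH:8][C@H:9]1[C:5](C)=O`.

As drawn, from left to right, this step is a [1,5]-sigmatropic shift of an acyl group around a cyclopentadiene ring. The new bond C5-C9 forms and C5-C2 breaks. C2-C3 rises to a double bond, and so does C8-C4. C9-C8 drops to a single bond, and so does C4-C3. In the product, C9 is the saturated corner and bears the acetyl group, while C2 keeps the dimethoxymethyl group as an alkene carbon.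

How high the barrier stands depends first on what migrates, and C5 is an acyl carbon. The forecaster reasoned that an acyl carbon should migrate more readily than a simple alkyl carbon. It reasoned that the carbonyl pi system should overlap with the pentadienyl fragment at the transition state and spread the relocating electrons. The forecaster expected a barrier beneath that of a methyl shift in the same ring. The forecaster thought that the two groups sharing one saturated carbon should be eased once they stand on adjacent carbons. Placing the dimethoxymethyl carbon on an alkene carbon should help as well. The forecaster expected a mildly downhill step.

Energies are given in electronic energy at ωB97M-V/def2-TZVP//B3LYP-D3(BJ)/def2-SVP in the gas phase, unless something else is named, and a barrier is counted from the reactant at its lowest located minimum. For this step, the calculation arrives at a barrier of 27.7 kcal/mol in electronic energy above the reactant at its lowest located minimum at ωB97M-V/def2-TZVP//B3LYP-D3(BJ)/def2-SVP in the gas phase. The blind forecast of 24.0 kcal/mol for the barrier in electronic energy above the reactant at its lowest located minimum at ωB97M-V/def2-TZVP//B3LYP-D3(BJ)/def2-SVP in the gas phase came out 3.7 kcal/mol too low.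

The count can begin elsewhere too, and the saddle point then carries a barrier of 25.5 kcal/mol in electronic energy above the minimum at the reactant end of the path at ωB97M-V/def2-TZVP//B3LYP-D3(BJ)/def2-SVP in the gas phase.

The same geometries can also be taken to other levels. On the geometries optimised at B3LYP-D3(BJ)/def2-SVP, the saddle point's and those of the minima on both sides, the barrier in electronic energy above the reactant at its lowest located minimum in the gas phase comes to 24.5 kcal/mol at B3LYP-D3(BJ)/def2-SVP, 25.1 kcal/mol at M06-2X/6-31G(d), 27.6 kcal/mol at ωB97X-D/def2-TZVP and 27.7 kcal/mol at ωB97M-V/def2-TZVP. Taken one at a time, in electronic energy in the gas phase, the change from B3LYP-D3(BJ)/def2-SVP to M06-2X/6-31G(d)//B3LYP-D3(BJ)/def2-SVP moves the barrier, counted from the reactant at its lowest located minimum, by 0.6 kcal/mol, which counts as about the same. In electronic energy in the gas phase, the change from B3LYP-D3(BJ)/def2-SVP to ωB97X-D/def2-TZVP//B3LYP-D3(BJ)/def2-SVP raises the barrier, counted from the reactant at its lowest located minimum, by 3.1 kcal/mol.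

The continuum models enter last, two for each solvent. For the first solvent, going from the gas phase to a conductor-like polarizable continuum model of acetonitrile at B3LYP-D3(BJ)/def2-SVP, in electronic energy, moves the barrier, counted from the reactant at its lowest located minimum, by 0.5 kcal/mol, which counts as about the same, and going from the gas phase to the SMD (solvation model based on density) continuum model of acetonitrile at B3LYP-D3(BJ)/def2-SVP, in electronic energy, moves the barrier, counted from the reactant at its lowest located minimum, by 0.1 kcal/mol, which counts as about the same. The second solvent receives the same treatment: going from the gas phase to a conductor-like polarizable continuum model of toluene at B3LYP-D3(BJ)/def2-SVP, in electronic energy, moves the barrier, counted from the reactant at its lowest located minimum, by 0.3 kcal/mol, which counts as about the same, and going from the gas phase to the SMD (solvation model based on density) continuum model of toluene at B3LYP-D3(BJ)/def2-SVP, in electronic energy, moves the barrier, counted from the reactant at its lowest located minimum, by 0.0 kcal/mol, which counts as about the same.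

The step leads to the product. The path ends with a -4.4 kcal/mol reaction energy in electronic energy between the minima at the two ends of the path at ωB97M-V/def2-TZVP//B3LYP-D3(BJ)/def2-SVP in the gas phase. The geometry's own level gives a -5.1 kcal/mol reaction energy in electronic energy between the minima at the two ends of the path at B3LYP-D3(BJ)/def2-SVP in the gas phase. The relaxed molecules show a -2.2 kcal/mol reaction energy in electronic energy between the separate, relaxed molecules of the two sides at ωB97M-V/def2-TZVP//B3LYP-D3(BJ)/def2-SVP in the gas phase. The blind forecast of -4.0 kcal/mol for the reaction energy in electronic energy between the separate, relaxed molecules of the two sides at ωB97M-V/def2-TZVP//B3LYP-D3(BJ)/def2-SVP in the gas phase came out 1.8 kcal/mol too low, which counts as a hit.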